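The groups on the reacting atoms can be read straight from the drawing: `CC/[CH:9]=[N+:2](/C)[O-:4].C/[CH:1]=[CH:8]/CO>>CC[C@@H:9]1[N:2](C)[O:4][C@H:1](C)[C@H:8]1CO`. C9 carries an ethyl group and a double bond to N2. N2 carries a methyl group and O4; N2 bears the positive formal charge and O4 the negative one. C1 carries a methyl group, C8 carries a hydroxymethyl group, and a double bond joins C1 to C8.

As drawn, from left to right, this step is a 1,3-dipolar cycloaddition of a nitrone to an alkene.

Which bonds change as drawn? C9-C8 forms and O4-C1 forms. C9-N2 drops to a single bond, and C8-C1 drops to a single bond. The product holds a ring of five atoms: C9, N2, O4, C1 and C8.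

Where do the structures come from? The saddle point and the minima on both sides were optimised at B3LYP-D3(BJ)/def2-SVP, and each further level here is a single point on those structures. At the saddle point the reacting atoms form a ring of five atoms, and the shape is exo, with the methyl group as reference group.

How high is the barrier at the level of the geometry? The level is B3LYP-D3(BJ)/def2-SVP in the gas phase, the energies are given in electronic energy and a barrier is counted from the separated molecules, unless something else is named. The calculation gives an 8.9 kcal/mol barrier above the separated molecules, in electronic energy at B3LYP-D3(BJ)/def2-SVP in the gas phase.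

What does the whole step come to between its two sides? The calculation finds a reaction energy that comes to -30.5 kcal/mol between the separate, relaxed molecules of the two sides, in electronic energy at B3LYP-D3(BJ)/def2-SVP in the gas phase.

What happens to these numbers when the dispersion term is taken off that level? These structures then carry an 18.7 kcal/mol barrier above the separated molecules, in electronic energy at B3LYP/def2-SVP//B3LYP-D3(BJ)/def2-SVP in the gas phase. Next to it stands a reaction energy that comes to -21.9 kcal/mol between the separate, relaxed molecules of the two sides, in electronic energy at B3LYP/def2-SVP//B3LYP-D3(BJ)/def2-SVP in the gas phase. At B3LYP-D3(BJ)/def2-SVP, in electronic energy, the D3(BJ) dispersion term lowers the barrier, counted from the separated molecules, by 9.8 kcal/mol.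

Now another functional on the same basis set: how high is the barrier then, and what is the reaction energy? On the same geometries there is an 11.1 kcal/mol barrier above the separated molecules, in electronic energy at ωB97X-D/def2-SVP//B3LYP-D3(BJ)/def2-SVP in the gas phase. Beside it comes a reaction energy that comes to -37.6 kcal/mol between the separate, relaxed molecules of the two sides, in electronic energy at ωB97X-D/def2-SVP//B3LYP-D3(BJ)/def2-SVP in the gas phase. In electronic energy in the gas phase, the change from B3LYP-D3(BJ)/def2-SVP to ωB97X-D/def2-SVP//B3LYP-D3(BJ)/def2-SVP raises the barrier, counted from the separated molecules, by 2.2 kcal/mol.

Keep that functional and change the basis set: what do the same structures give now? The saddle point stands at a 13.8 kcal/mol barrier above the separated molecules, in electronic energy at ωB97X-D/6-311+G(d,p)//B3LYP-D3(BJ)/def2-SVP in the gas phase. For the two sides there is a reaction energy that comes to -32.3 kcal/mol between the separate, relaxed molecules of the two sides, in electronic energy at ωB97X-D/6-311+G(d,p)//B3LYP-D3(BJ)/def2-SVP in the gas phase. In electronic energy in the gas phase, the change from B3LYP-D3(BJ)/def2-SVP to ωB97X-D/6-311+G(d,p)//B3LYP-D3(BJ)/def2-SVP raises the barrier, counted from the separated molecules, by 4.9 kcal/mol.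

One more functional remains on that second basis set: what does it give? On those geometries the calculation yields a 13.1 kcal/mol barrier above the separated molecules, in electronic energy at M06-2X/6-311+G(d,p)//B3LYP-D3(BJ)/def2-SVP in the gas phase. With it goes a reaction energy that comes to -34.1 kcal/mol between the separate, relaxed molecules of the two sides, in electronic energy at M06-2X/6-311+G(d,p)//B3LYP-D3(BJ)/def2-SVP in the gas phase. In electronic energy in the gas phase, the change from B3LYP-D3(BJ)/def2-SVP to M06-2X/6-311+G(d,p)//B3LYP-D3(BJ)/def2-SVP raises the barrier, counted from the separated molecules, by 4.2 kcal/mol.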